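`Cl[c:4]1o[cH:2][cH:5][cH:7]1.O=C1C=C(Cl)C(=O)[CH:3]=[CH:9]1`

The bonds change in a ring of six reacting atoms at the saddle point: C4, C7, C5 and C2 from `Clc1ccco1`, C3 and C9 from `O=C1C=CC(=O)C(Cl)=C1`. The whole step is `Cl[c:4]1o[cH:2][cH:5][cH:7]1.O=C1C=C(Cl)C(=O)[CH:3]=[CH:9]1>>O=C1C=C(Cl)C(=O)[C@H:3]2[C@@H:2]3O[C@@:4](Cl)([CH:7]=[CH:5]3)[C@@H:9]12`.

What can be read from the drawn structures? C4 carries a chlorine and is joined to the ring oxygen, and C2 is the carbon on the other side of that oxygen. C3 and C9 make up the double bond of the second molecule that bears hydrogens alone; the chlorine of that molecule stands on its other double bond, which takes no part.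

Which bonds are made? C4-C9 forms and C2-C3 forms, so the two molecules become one product, `O=C1C(Cl)=CC(=O)[C@H:9]2[C@@H:3]1[C@H:2]1[CH:5]=[CH:7][C@:4]2(Cl)O1`. Inside the ring of reacting atoms, C4-C7 drops to a single bond, C5-C2 drops to a single bond, and C9-C3 drops to a single bond. C7-C5 rises to a double bond. The oxygen stays bonded to C2 and C4 and ends as a bridge between them. The approach at the saddle point is endo.

Where do the geometries come from? The saddle point and the minima on both sides were optimised at B3LYP-D3(BJ)/def2-SVP in the gas phase; every other level is a single point on those geometries.

How high is the barrier, and how does its value depend on the level named with it? A convention is needed: what follows is electronic energy at B3LYP-D3(BJ)/def2-SVP in the gas phase wherever nothing else is named, with each barrier counted from the separated molecules.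

What does the dispersion term contribute to the starting value? In the calculation, at B3LYP-D3(BJ)/def2-SVP, in electronic energy, the D3(BJ) dispersion term lowers the barrier, counted from the separated molecules, by 11.6 kcal/mol.

What happens when this level keeps its name but takes the other basis set? Here, going from B3LYP-D3(BJ)/def2-SVP to B3LYP-D3(BJ)/def2-TZVP//B3LYP-D3(BJ)/def2-SVP, in electronic energy in the gas phase, raises the barrier, counted from the separated molecules, by 4.2 kcal/mol.

And with the next name in the series? For this saddle point, going from B3LYP-D3(BJ)/def2-SVP to M06-2X/def2-TZVP//B3LYP-D3(BJ)/def2-SVP, in electronic energy in the gas phase, raises the barrier, counted from the separated molecules, by 3.7 kcal/mol.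

And with the remaining one, in the basis set of the geometries? As computed, going from B3LYP-D3(BJ)/def2-SVP to PBE0-D3(BJ)/def2-SVP//B3LYP-D3(BJ)/def2-SVP, in electronic energy in the gas phase, lowers the barrier, counted from the separated molecules, by 4.6 kcal/mol.

What, then, are the barriers themselves? The geometry's own level yields a barrier of 11.2 kcal/mol in electronic energy above the separated molecules at B3LYP-D3(BJ)/def2-SVP in the gas phase. With the dispersion term left out, the calculation gives a barrier of 22.8 kcal/mol in electronic energy above the separated molecules at B3LYP/def2-SVP//B3LYP-D3(BJ)/def2-SVP in the gas phase. Next in the series stands a barrier of 15.3 kcal/mol in electronic energy above the separated molecules at B3LYP-D3(BJ)/def2-TZVP//B3LYP-D3(BJ)/def2-SVP in the gas phase. Then comes a barrier of 14.9 kcal/mol in electronic energy above the separated molecules at M06-2X/def2-TZVP//B3LYP-D3(BJ)/def2-SVP in the gas phase. The series of barriers closes with a barrier of 6.6 kcal/mol in electronic energy above the separated molecules at PBE0-D3(BJ)/def2-SVP//B3LYP-D3(BJ)/def2-SVP in the gas phase.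

What is the energy of the product side against the two separate molecules? The optimisation level has a -8.5 kcal/mol reaction energy in electronic energy between the separate, relaxed molecules of the two sides at B3LYP-D3(BJ)/def2-SVP in the gas phase. The single point free of the dispersion term has a 2.5 kcal/mol reaction energy in electronic energy between the separate, relaxed molecules of the two sides at B3LYP/def2-SVP//B3LYP-D3(BJ)/def2-SVP in the gas phase. After it stands a -3.3 kcal/mol reaction energy in electronic energy between the separate, relaxed molecules of the two sides at B3LYP-D3(BJ)/def2-TZVP//B3LYP-D3(BJ)/def2-SVP in the gas phase. The next single point has a -8.8 kcal/mol reaction energy in electronic energy between the separate, relaxed molecules of the two sides at M06-2X/def2-TZVP//B3LYP-D3(BJ)/def2-SVP in the gas phase. The remaining one has a -17.5 kcal/mol reaction energy in electronic energy between the separate, relaxed molecules of the two sides at PBE0-D3(BJ)/def2-SVP//B3LYP-D3(BJ)/def2-SVP in the gas phase.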